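`Cl[C:8]([CH:7]=[CH2:1])=[CH2:5].C/[N:4]=[CH:2]/C1OCCO1`

Two bonds, C1-C2 and C5-N4, have to be made in `Cl[C:8]([CH:7]=[CH2:1])=[CH2:5].C/[N:4]=[CH:2]/C1OCCO1>>C[N:4]1[CH2:5][C:8](Cl)=[CH:7][CH2:1][C@H:2]1C1OCCO1`. Around them the drawn bonds shift: C1-C7 drops to a single bond, C8-C5 drops to a single bond, C2-N4 drops to a single bond, and C7-C8 rises to a double bond. The ring drawn in the product holds N4, C5, C8, C7, C1 and C2, six atoms in all. C8 keeps its chlorine, N4 its methyl group, and C2 its ring with two oxygens. The step drawn here, read from left to right, is a hetero-Diels-Alder reaction of a diene with a heterodienophile. The transition state is endo, and its reacting atoms form a ring of six atoms.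

What has to be known next? How high is the barrier, and high above what? Does its value stay put when the starting point, the method or the surroundings change?

Any figure needs its terms stated: what follows is electronic energy at ωB97M-V/def2-TZVP on geometries from B3LYP-D3(BJ)/def2-SVP in the gas phase, with each barrier counted from the separated molecules, wherever nothing else is named. The calculation finds a 25.5 kcal/mol barrier at ωB97M-V/def2-TZVP//B3LYP-D3(BJ)/def2-SVP in the gas phase, in electronic energy, above the separated molecules.

A sceptic asks next what that figure is counted from. The two molecules can also sit together as a complex, and that minimum is a starting point of its own. That starting point carries a 25.5 kcal/mol barrier at ωB97M-V/def2-TZVP//B3LYP-D3(BJ)/def2-SVP in the gas phase, in electronic energy, above the complex of the two partners.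

The same question can be put to the method that supplied the geometries. Counted from the complex of the two partners the barrier in electronic energy at B3LYP-D3(BJ)/def2-SVP in the gas phase is 2.3 kcal/mol higher than counted from the separated molecules. The depth of the complex is no sharp number here: in a double-zeta basis close partners borrow each other's basis functions, and that lowers both the complex and the transition state by a few kcal/mol against the separated molecules.

Now hold the structures fixed and change the method alone: what becomes of the figure? With the saddle point and the minima on both sides kept as optimised at B3LYP-D3(BJ)/def2-SVP, the barrier in electronic energy above the separated molecules in the gas phase comes to 17.5 kcal/mol at B3LYP-D3(BJ)/def2-SVP, 30.7 kcal/mol at B3LYP/6-31G(d), 23.6 kcal/mol at B3LYP-D3(BJ)/def2-TZVP, 27.0 kcal/mol at ωB97X-D/def2-TZVP and 25.5 kcal/mol at ωB97M-V/def2-TZVP.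

How large is each step away from the method of the geometries? Going from B3LYP-D3(BJ)/def2-SVP to B3LYP/6-31G(d)//B3LYP-D3(BJ)/def2-SVP, in electronic energy in the gas phase, raises the barrier, counted from the separated molecules, by 13.2 kcal/mol. Next in the row, going from B3LYP-D3(BJ)/def2-SVP to B3LYP-D3(BJ)/def2-TZVP//B3LYP-D3(BJ)/def2-SVP, in electronic energy in the gas phase, raises the barrier, counted from the separated molecules, by 6.1 kcal/mol. The third comparison runs this way: going from B3LYP-D3(BJ)/def2-SVP to ωB97X-D/def2-TZVP//B3LYP-D3(BJ)/def2-SVP, in electronic energy in the gas phase, raises the barrier, counted from the separated molecules, by 9.5 kcal/mol.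

One question remains on the barrier: what does a continuum around the molecules do to it? Going from the gas phase to a conductor-like polarizable continuum model of acetonitrile at B3LYP-D3(BJ)/def2-SVP, in electronic energy, raises the barrier, counted from the separated molecules, by 1.6 kcal/mol. With the other model of that solvent, going from the gas phase to the SMD (solvation model based on density) continuum model of acetonitrile at B3LYP-D3(BJ)/def2-SVP, in electronic energy, moves the barrier, counted from the separated molecules, by 0.8 kcal/mol: the two values count as about the same. Two further cases remain. Going from the gas phase to a conductor-like polarizable continuum model of toluene at B3LYP-D3(BJ)/def2-SVP, in electronic energy, moves the barrier, counted from the separated molecules, by 0.9 kcal/mol: the two values count as about the same. Finally, going from the gas phase to the SMD (solvation model based on density) continuum model of toluene at B3LYP-D3(BJ)/def2-SVP, in electronic energy, moves the barrier, counted from the separated molecules, by 0.4 kcal/mol: the two values count as about the same.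

Where does the step lead? The step has a reaction energy of -33.0 kcal/mol at B3LYP-D3(BJ)/def2-SVP in the gas phase, in electronic energy, between the minima at the two ends of the path. The path shows a reaction energy of -33.1 kcal/mol at ωB97M-V/def2-TZVP//B3LYP-D3(BJ)/def2-SVP in the gas phase, in electronic energy, between the minima at the two ends of the path.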